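In `COc1cccc([S@H+:2][SiH2-:5])c1>>COc1cccc([S:2][SiH3:5])c1`, which of Si5-H2 and S2-H2 has to be made, and which has to be broken?

The step drawn here, read from left to right, is a shift of a hydrogen from sulfur to silicon in the Lewis adduct of a silylene with a single thiol molecule, the second half of the insertion into the S-H bond, computed in the gas phase. S2-H2 is the bond that breaks and Si5-H2 is the bond that forms, with H2 as the atom that changes partner. Start with the reactant. It has a benzene ring with two substituents meta to each other: a methoxy group and S2. S2 has three bonds, to a ring carbon, to Si5 and to H2, and it bears a formal positive charge. Si5 also has three bonds, to S2 and to two hydrogens, and it bears a formal negative charge. The labelled drawing gives S2 a defined configuration. The product is neutral. S2 has two bonds there, to the ring carbon and to Si5, and it bears no formal charge. Si5 has four bonds, to S2, to the former H2 and to the two other hydrogens, and it bears no formal charge either. The stereocentre at S2 is absent from the product.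

A barrier is counted from the reactant at its lowest located minimum; barriers are told in electronic energy, at B3LYP-D3(BJ)/def2-SVP; no structure was relaxed in a solvent model: each such model acts on the gas-phase geometries as they are. In the gas phase this step's barrier is 13.3 kcal/mol; in a conductor-like polarizable continuum model of toluene it is 15.0 kcal/mol, and the shift is +1.7 kcal/mol. With 141 steps of this class counted, the shift of the barrier has +2.0 kcal/mol as its median and +1.5 kcal/mol to +2.4 kcal/mol as the span of eight in ten; this step belongs to those counted and lies within that span. For a further step that belongs to this class, its barrier in the gas phase plus 2.0 kcal/mol stands for the one in the conductor-like model of toluene, the margin being 0.5 kcal/mol, the farthest that the span runs from its median; what the margin covers is the shift's spread among the counted steps, not a model's error. With this step's own numbers the rule reads 13.3 kcal/mol plus 2.0 kcal/mol, or 15.3 kcal/mol; computed in the conductor-like model of toluene, the barrier is 15.0 kcal/mol, a distance of 0.3 kcal/mol, inside the margin; without the 2.0 kcal/mol of the rule the gap is 1.7 kcal/mol.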